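In `CC[C@@:9]1(c2ccncc2)[CH2:1][C:2](=O)[O:4]1>>CC[C:9](c1ccncc1)=[CH2:1].O=[C:2]=[O:4]`, C1-C2 breaks and C9-O4 breaks. C1-C9 rises to a double bond, and O4-C2 rises to a double bond. All four of these are bonds of one ring in the reactant, and no bond forms between atoms that were apart there.

The ring of `CC[C@@:9]1(c2ccncc2)[CH2:1][C:2](=O)[O:4]1` has four members. Going round it, C9 is joined to C1, C1 to C2, C2 to O4, and O4 back to C9. C1 is a methylene carbon. C2 carries the carbonyl oxygen, which stands outside the ring. C9 carries an ethyl group and a pyridine ring, bound through the ring carbon opposite the nitrogen. In the alkene `[CH2:1]=[C:9](CC)c1ccncc1`, C9 keeps both of these groups and C1 is the methylene end of the double bond. C2 and O4 end up with the carbonyl oxygen in `O=C=O`.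

The step drawn here, read from left to right, is a loss of carbon dioxide from a beta-lactone ([2+2] cycloreversion to an alkene).

What stays open can be put as questions. How high does the path climb? Where along it does the transition state lie? How many stages does the path have? And do the two ring bonds that break change together, or one after the other?

Now for the path itself. What follows is electronic energy at B3LYP-D3(BJ)/def2-SVP in the gas phase wherever nothing else is named, with each barrier counted from the minimum at the reactant end of the path. Bond orders are Wiberg bond orders in the IAO basis and charges are IAO charges.

The place to watch is the pair of ring bonds that have to break, on the climb from the reactant end: at 50% of the stretch of the path in which the bonds change the electronic energy at B3LYP-D3(BJ)/def2-SVP in the gas phase is 33.0 kcal/mol above the minimum at the reactant end of the path, with C1-C2 at 1.70 Å (bond order 0.69), C9-O4 at 2.18 Å (0.24).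

Where, then, is the top of the climb? The transition state comes at 55% of the stretch of the path in which the bonds change, and judged by how far the bond changes have come, the transition state is central.

How high is that top? The climb to this saddle point comes out as a 33.6 kcal/mol barrier in electronic energy above the minimum at the reactant end of the path at B3LYP-D3(BJ)/def2-SVP in the gas phase. Beside it stands a 39.3 kcal/mol barrier in electronic energy above the minimum at the reactant end of the path at ωB97M-V/def2-TZVP//B3LYP-D3(BJ)/def2-SVP in the gas phase.

Does the path pause anywhere on its way through the ring opening? The path has a single stage.

That leaves the question of sequence. C1-C2 and C9-O4 share no atom, and each joins a different pair of ring atoms. Do they go as one, or does one of them go ahead of the other? Along the path C1-C2 lags behind C9-O4. Each of the two bonds can be placed on the path: C9-O4 is half changed at 38% of the stretch of the path in which the bonds change, and C1-C2 is half changed at 62% of that stretch.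

On the other side of the saddle point, the same two ring bonds are the thing to look at once more: at 99% of the stretch of the path in which the bonds change the electronic energy at B3LYP-D3(BJ)/def2-SVP in the gas phase is 8.1 kcal/mol above the minimum at the reactant end of the path, with C1-C2 at 2.25 Å (bond order 0.09), C9-O4 at 2.44 Å (0.01).

The point at 99% of that stretch is not the path's end: its energy stands 22.0 kcal/mol above the minimum at the product end of the path. The calculation gives a -13.9 kcal/mol reaction energy in electronic energy between the minima at the two ends of the path at B3LYP-D3(BJ)/def2-SVP in the gas phase.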